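Take the step as drawn, `C[C:3]1=[C:5](c2ccc(Br)cc2)[CH2:9][N:4]=[N:8][CH2:2]1>>C[C:3]([C:5](c1ccc(Br)cc1)=[CH2:9])=[CH2:2].[N:4]#[N:8]`: two bonds have to break, C9-N4 and C2-N8, and nothing new is joined up between atoms that were apart. All the other changes happen inside bonds that are already there. The starting ring has six atoms, in the order C3, C5, C9, N4, N8, C2, with a methyl group on C3 and a bromophenyl group on C5. Once both carbon-nitrogen bonds are gone, the two nitrogens leave as a small molecule of their own, and N8-N4 rises to a triple bond. On the carbon side, C9-C5 and C3-C2 each rise to a double bond. C5-C3 drops to a single bond. The methyl and bromophenyl groups stay where they were, on the carbons of what is now an open chain with two methylene ends.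

The step drawn here, read from left to right, is a retro-Diels-Alder loss of dinitrogen from a 3,6-dihydropyridazine to a diene.

As someone who might want to make this ring or use it, I have two plain questions. How high is the barrier to losing nitrogen? And how much does that number differ from one level to the next? The saddle point and the minima on both sides were optimised at B3LYP-D3(BJ)/def2-SVP in the gas phase, and every other level here is a single point on those same structures. For the numbers, energies are given in electronic energy at B3LYP-D3(BJ)/def2-SVP in the gas phase, unless something else is named, and a barrier is counted from the reactant at its lowest located minimum.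

Four other levels remain, and I take the shifts before the barriers. What does each one do to the barrier? One level keeps the name and the basis set and leaves out the dispersion term. In electronic energy in the gas phase, the change from B3LYP-D3(BJ)/def2-SVP to B3LYP/def2-SVP//B3LYP-D3(BJ)/def2-SVP moves the barrier, counted from the reactant at its lowest located minimum, by 0.4 kcal/mol, which counts as about the same. The next keeps that dispersion term and swaps the basis set. In electronic energy in the gas phase, the change from B3LYP-D3(BJ)/def2-SVP to B3LYP-D3(BJ)/6-31G(d)//B3LYP-D3(BJ)/def2-SVP moves the barrier, counted from the reactant at its lowest located minimum, by 0.8 kcal/mol, which counts as about the same. Then comes a change of functional on the original basis set. In electronic energy in the gas phase, the change from B3LYP-D3(BJ)/def2-SVP to PBE0-D3(BJ)/def2-SVP//B3LYP-D3(BJ)/def2-SVP raises the barrier, counted from the reactant at its lowest located minimum, by 4.3 kcal/mol. The remaining level changes the functional and the basis set at once. In electronic energy in the gas phase, the change from B3LYP-D3(BJ)/def2-SVP to ωB97X-D/def2-TZVP//B3LYP-D3(BJ)/def2-SVP raises the barrier, counted from the reactant at its lowest located minimum, by 4.0 kcal/mol.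

That leaves the heights themselves, which is what I asked for at the start. Keeping the structures of the saddle point and of the minima on both sides as B3LYP-D3(BJ)/def2-SVP gave them, the barrier in electronic energy above the reactant at its lowest located minimum in the gas phase is 11.7 kcal/mol at B3LYP-D3(BJ)/def2-SVP, 12.1 kcal/mol at B3LYP/def2-SVP, 10.9 kcal/mol at B3LYP-D3(BJ)/6-31G(d), 16.0 kcal/mol at PBE0-D3(BJ)/def2-SVP and 15.7 kcal/mol at ωB97X-D/def2-TZVP.

Now the far end of the path, with the diene and dinitrogen apart from each other. The starting point is a reaction energy in electronic energy between the separate, relaxed molecules of the two sides at B3LYP-D3(BJ)/def2-SVP in the gas phase that comes to -29.0 kcal/mol. Beside it stands a reaction energy in electronic energy between the separate, relaxed molecules of the two sides at B3LYP/def2-SVP//B3LYP-D3(BJ)/def2-SVP in the gas phase that comes to -32.6 kcal/mol. Next comes a reaction energy in electronic energy between the separate, relaxed molecules of the two sides at B3LYP-D3(BJ)/6-31G(d)//B3LYP-D3(BJ)/def2-SVP in the gas phase that comes to -27.8 kcal/mol. Then there is a reaction energy in electronic energy between the separate, relaxed molecules of the two sides at PBE0-D3(BJ)/def2-SVP//B3LYP-D3(BJ)/def2-SVP in the gas phase that comes to -20.7 kcal/mol. The remaining entry is a reaction energy in electronic energy between the separate, relaxed molecules of the two sides at ωB97X-D/def2-TZVP//B3LYP-D3(BJ)/def2-SVP in the gas phase that comes to -32.8 kcal/mol.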